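On the diene side of `C[C:7](=[CH2:5])[C:8](F)=[CH2:2].CC[CH:4]=[O:6]>>CC[C@H:4]1[CH2:5][C:7](C)=[C:8](F)[CH2:2][O:6]1`, a methyl group sits on C7 and a fluorine on C8, the two inner carbons of the diene. The outer carbons, C5 and C2, are methylene ends, each bearing two hydrogens and no other group. On the carbonyl side, C4 bears an ethyl group and one hydrogen, and O6 bears nothing beyond its double bond to C4.

As drawn, from left to right, this step is a hetero-Diels-Alder reaction of a diene with a heterodienophile.

Which atoms does each molecule bring? The diene `[CH2:5]=[C:7](C)[C:8](=[CH2:2])F` brings four carbons: C5 and C7 joined by one double bond, C8 and C2 joined by the other, and a single bond C7-C8 between the two. The heterodienophile `CC[CH:4]=[O:6]`, an aldehyde, brings C4 and O6.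

Which bonds change? Two bonds form. C5-C4 joins a methylene end of the diene to the carbonyl carbon, and C2-O6 joins the other methylene end to the carbonyl oxygen. C5-C7 drops to a single bond, C8-C2 drops to a single bond, and C4-O6 drops to a single bond. C7-C8 rises to a double bond.

What is new in the product? `CC[C@H:4]1[CH2:5][C:7](C)=[C:8](F)[CH2:2][O:6]1` contains a six-membered ring of one oxygen and five carbons. Its one double bond, C7-C8, carries the methyl group and the fluorine. O6 now links C4 and C2, and C4, bearing the ethyl group and one hydrogen, is a stereocentre.

What shape do the reacting atoms take at the saddle point? There they form a ring of six atoms, and the shape is endo.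

On geometries from B3LYP-D3(BJ)/def2-SVP throughout: electronic energies in the gas phase, with barriers from the separated molecules. From B3LYP-D3(BJ)/def2-SVP to B3LYP-D3(BJ)/def2-TZVP this step's barrier goes from 23.8 kcal/mol to 27.0 kcal/mol: by +3.2 kcal/mol. For that change the class's median is +3.9 kcal/mol over 638 steps computed alike; eight of ten lie between +3.0 kcal/mol and +4.9 kcal/mol; this step lies inside that span. In eight of ten or more of these steps the class's median, added to the barrier at B3LYP-D3(BJ)/def2-SVP, gave the barrier at B3LYP-D3(BJ)/def2-TZVP to within 1.0 kcal/mol: on a next step of the class computed alike allow for that much. Held against this step: the sum, 27.7 kcal/mol, lies 0.7 kcal/mol from the barrier at B3LYP-D3(BJ)/def2-TZVP, 27.0 kcal/mol: inside the allowance.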